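What is the barrier of the step `FC(F)(F)c1ccc([C@H:5]([CH:2]=[CH2:4])[O:6][C:1]#[N:8])cc1>>FC(F)(F)c1ccc(/[CH:5]=[CH:2]\[CH2:4][N:8]=[C:1]=[O:6])cc1`, how long are the two changing bonds at its transition state, and where along the path does that state lie?

The forecaster pictured the six atoms C5, C2, C4, N8, C1 and O6 closing into a ring at the transition state. The step drawn here, read from left to right, is a [3,3]-sigmatropic rearrangement of an allylic cyanate or thiocyanate to an isocyanate or isothiocyanate. In the drawn reactant, O6 links C5 to the cyano carbon C1, whose triple bond runs to N8. C5 also bears the vinyl unit of C2 and C4 and an aryl ring with a trifluoromethyl group opposite. Reading the two drawings, N8-C4 forms and O6-C5 breaks, C2-C4 drops to a single bond and C5-C2 rises to a double bond, while N8-C1 drops from a triple to a double bond and C1-O6 rises to a double bond.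

The forecaster reasoned that the aryl group on C5 would conjugate with the growing C5-C2 double bond and stabilise the partial positive charge at C5. That should lower the barrier. The forecaster judged that the trifluoromethyl group would partly offset this benzylic stabilisation. The cis alkene drawn in the product should cost a little as well. The barrier was therefore expected to stay clear of very low values. For the geometry, the breaking bond was expected to stretch well beyond its normal length. The forming bond should stay somewhat longer than the breaking one. The forecaster reasoned that the cyanate nitrogen would engage late as a soft, distant nucleophile. The forecaster thought that the cumulated isocyanate would be considerably more stable than the cyanate ester. It reasoned that this driving force should favour the reactant side of the midpoint. It also expected substantial reorganisation of both bonds. The forecaster concluded that the transition state would be central.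

Now the optimised structures. The saddle point carries a single imaginary frequency of 225i cm-1, and the path has a single stage.

The new bond stands at an N8-C4 distance of 1.44 Å at the product end of the path, and the saddle point has an N8-C4 distance of 2.55 Å at the transition state. The forecast of 2.15 Å for N8-C4 is 0.40 Å shorter than the calculated value.

The bond that breaks starts from an O6-C5 distance of 1.49 Å at the reactant end of the path and reaches an O6-C5 distance of 2.03 Å at the transition state. The forecast of 2.05 Å for O6-C5 is 0.02 Å longer than the calculated value and counts as a hit.

Next comes the energy. Here the level is ωB97X-D/def2-TZVP//B3LYP-D3(BJ)/def2-SVP in the gas phase, energies are told in electronic energy and a barrier is measured from the minimum at the reactant end of the path, save where something else is named. The two ends of the path are separated by a reaction energy of -31.5 kcal/mol between the minima at the two ends of the path, in electronic energy at ωB97X-D/def2-TZVP//B3LYP-D3(BJ)/def2-SVP in the gas phase. Between them the step has a barrier that comes to 17.5 kcal/mol above the minimum at the reactant end of the path, in electronic energy at ωB97X-D/def2-TZVP//B3LYP-D3(BJ)/def2-SVP in the gas phase. The blind forecast of 23.0 kcal/mol for the barrier in electronic energy above the minimum at the reactant end of the path at ωB97X-D/def2-TZVP//B3LYP-D3(BJ)/def2-SVP in the gas phase lies 5.5 kcal/mol over the calculated value.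

How far has each bond come at the saddle point? Charges are IAO charges and bond orders are Wiberg bond orders in the IAO basis, at B3LYP-D3(BJ)/def2-SVP. The two bonds drawn as forming and breaking show an N8-C4 bond order of 0.14 at the transition state and an O6-C5 bond order of 0.34. Around the cyanate atoms the structure has a C1-O6 bond order of 1.48 and an N8-C1 bond order of 2.43. The three carbons of the allyl unit have a C5-C2 bond order of 1.30 and a C2-C4 bond order of 1.66. N8-C4 has made 14% of its change in bond order, and O6-C5 has made 59% of its change in bond order. The two forming and breaking bonds have made 36% of their change in bond order on average. At the transition state, N8-C4 is less advanced than O6-C5. Of the stretching of the two forming and breaking bonds in the imaginary mode, N8-C4 makes up 47%. The blind forecast that the transition state would be central does not hold: the transition state is early.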